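I read the groups off the drawing of `CC(C)/[CH:6]=[S+:9]/[O-:8].CC(C)O[CH:7]=[CH2:4]>>CC(C)O[C@H:7]1[O:8][S:9][C@H:6](C(C)C)[CH2:4]1`. C6 carries an isopropyl group and a hydrogen, and it is double-bonded to S9. S9 carries O8. C7 carries an isopropoxy group and a hydrogen, and it is double-bonded to C4, a methylene end. As drawn, from left to right, this step is a 1,3-dipolar cycloaddition of a sulfine (a thiocarbonyl oxide) to an alkene. Partner A is `CC(C)/[CH:6]=[S+:9]/[O-:8]`, which bears C6, O8 and S9, and partner B is `[CH2:4]=[CH:7]OC(C)C`, which bears C4 and C7. In partner A, S9 bears the formal positive charge and O8 the formal negative charge.

Now the bookkeeping. Two bonds have to form: C6-C4 and O8-C7. C6-S9 drops to a single bond. C4-C7 drops to a single bond. The product ring has five atoms: C7, O8, S9, C6 and C4. The isopropyl group stays on C6, and the isopropoxy group stays on C7. That is my list of changes.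

Next, what the structures alone would suggest. The forecaster reasoned that the highest occupied orbital of partner B would lean toward C4, and that the lowest unoccupied orbital of partner A would be largest on C6. C6-C4 should therefore form ahead of O8-C7 and should be clearly shorter at the transition state. The forecaster thought the long oxygen-carbon contact acceptable because C7 would develop oxocarbenium character. It guessed a distance for each of the two contacts. The forecaster judged partner A moderately reactive and partner B activated. It reasoned that joining two molecules would still carry an entropic cost, and it guessed a value for the barrier.

I go to the saddle point. The optimised structure has 2.15 Å for C6-C4 and 2.46 Å for O8-C7 at the transition state. Taking the carbon-carbon contact, the forecast of 2.15 Å for C6-C4 was exactly right, which counts as a hit. The forecast of 2.50 Å for O8-C7 was 0.04 Å too long, which counts as a hit. For comparison, the path ends with C6-C4 at 1.53 Å at the product end of the path and O8-C7 at 1.42 Å.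

Distances alone leave me short of a measure of progress, so I need bond orders. The charges are IAO charges and the bond orders are of Wiberg's kind, in the IAO basis, at B3LYP-D3(BJ)/def2-SVP. How far has each new bond come? C6-C4 has made 40% of its change in bond order at the transition state, and O8-C7 has made 19% of its change in bond order. The two drawn double bonds show C6-S9 with a bond order of 1.30 and C4-C7 with a bond order of 1.48. On the sequence of the new bonds, along the path O8-C7 lags behind C6-C4. The blind forecast that C6-C4 would be further along than O8-C7 at the transition state holds: at the transition state, C6-C4 is further along than O8-C7.

Where on the path does that put the saddle point? On average the two forming bonds stand at 29% of their change in bond order at the transition state, and the saddle point is early. How many stages does the path have? Along the path the bonds change in one stage. I check the motion too. The structure has a single imaginary frequency of 330i cm-1. C6-C4 makes up 76% of the stretching of the two forming bonds in the imaginary mode, and O8-C7 makes up 24% of the stretching of the two forming bonds in the imaginary mode.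

Which partner gives electrons? Partner B has given up 0.19 e of charge at the transition state, and partner A has taken up 0.19 e of charge at the transition state.

Now the energy. Energies are given in free energy (harmonic, 1 atm) at ωB97M-V/def2-TZVP//B3LYP-D3(BJ)/def2-SVP in the gas phase, unless something else is named, and a barrier is counted from the complex of the two partners. The path computed for this step runs through the exo saddle point, though the endo one is lower in energy. The calculation puts this step at a barrier in free energy (harmonic, 1 atm) above the complex of the two partners at ωB97M-V/def2-TZVP//B3LYP-D3(BJ)/def2-SVP in the gas phase that comes to 22.9 kcal/mol. The blind forecast of 22.0 kcal/mol for the barrier in free energy (harmonic, 1 atm) above the complex of the two partners at ωB97M-V/def2-TZVP//B3LYP-D3(BJ)/def2-SVP in the gas phase was 0.9 kcal/mol too low, which counts as a hit.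

What does it cost to bend each partner into shape? The 13.0 kcal/mol of electronic energy to distort partner A, the 7.2 kcal/mol of electronic energy to distort partner B and the electronic interaction energy of -17.5 kcal/mol between them add up to the barrier of 2.7 kcal/mol in electronic energy above the separated molecules at B3LYP-D3(BJ)/def2-SVP in the gas phase.

Where does the step end? I finish on a reaction energy in free energy (harmonic, 1 atm) between the minima at the two ends of the path at ωB97M-V/def2-TZVP//B3LYP-D3(BJ)/def2-SVP in the gas phase that comes to -27.4 kcal/mol.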